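`C[C@@:3]1(c2ncco2)[CH2:8][C:5](=O)[O:7]1`

The bonds at stake are C8-C3, O7-C5, C8-C5 and C3-O7, all four in `C[C@@:3]1(c2ncco2)[CH2:8][C:5](=O)[O:7]1>>C[C:3](c1ncco1)=[O:7].O=[C:5]=[CH2:8]`. The step drawn here, read from left to right, is a [2+2] cycloreversion of a beta-lactone to a ketene and a carbonyl compound.

The starting material, `C[C@@:3]1(c2ncco2)[CH2:8][C:5](=O)[O:7]1`, has a four-membered ring made of C3, C8, C5 and O7. C5 is the carbonyl carbon of the lactone, and its carbonyl oxygen stands outside the ring. O7 is the ring oxygen, joined to C5 on one side and to C3 on the other. C8 is a methylene group between C3 and C5. C3 carries four different groups: the ring atoms C8 and O7, a methyl group, and an oxazole ring attached through the carbon that lies between its nitrogen and its oxygen. That makes C3 a stereocentre, and it is drawn as one definite configuration. The oxazole ring has five atoms, and none of its bonds changes in this step.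

Two bonds break: C8-C3 and O7-C5. They share no atom, so the four-membered ring opens into two separate fragments, and one molecule becomes two. C8-C5 rises to a double bond, and C3-O7 rises to a double bond. No hydrogen moves. The two products are `C[C:3](=[O:7])c1ncco1` and `[CH2:8]=[C:5]=O`. In the first, C3 is a ketone carbon holding the methyl group and the oxazole ring; it has three neighbours, so the stereocentre is gone. In the second, C5 has double bonds to its oxygen and to C8, and C8 bears two hydrogens.

On geometries from B3LYP-D3(BJ)/def2-SVP throughout: electronic energies in the gas phase, with barriers from the reactant at its lowest located minimum. This step's barrier is 48.7 kcal/mol at B3LYP-D3(BJ)/def2-SVP and 56.9 kcal/mol at ωB97M-V/def2-TZVP: it moves by +8.2 kcal/mol. Among the 161 steps of its class computed alike the median move is +5.4 kcal/mol; between +3.5 kcal/mol and +7.9 kcal/mol lie eight of ten: this step lies over the upper end of that span. In eight of ten or more of these steps the class's median, added to the barrier at B3LYP-D3(BJ)/def2-SVP, gave the barrier at ωB97M-V/def2-TZVP to within 2.5 kcal/mol: on a next step of the class computed alike allow for that much. Tried on this step: 54.1 kcal/mol expected, 56.9 kcal/mol found at ωB97M-V/def2-TZVP: off by 2.8 kcal/mol, outside the allowance.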